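Bonds to account for in `FC(F)[C:4]1=[CH:9]CCC[C@H:7]1[N:1]=[N+:6]=[N-:3]>>FC(F)[C:4]1=[CH:7]CCC[C@@H:9]1[N:3]=[N+:6]=[N-:1]`: N3-C9 forms, N1-C7 breaks. The step drawn here, read from left to right, is a [3,3]-sigmatropic shift of an allylic azide (Winstein rearrangement). The two sides of this step are mirror images of one molecule, which a drawing without stereo marks does not show: the step is degenerate. The reactant is built on a six-membered carbon ring. C4 and C9 share the ring's double bond; C4 carries a difluoromethyl group and C9 carries one hydrogen. C7, the ring neighbour of C4, is the stereocentre: it carries one hydrogen and, through N1, the azide group. Three methylene carbons link C9 round to C7. The azide runs N1, N6, N3, with the formal positive charge on the central N6 and the formal negative charge on the terminal N3. Note the connectivity: the atoms N3, N6, N1, C7, C4, C9 make an open chain, and its two ends are the atoms of the new bond. Along that chain, C7-C4 rises to a double bond and C4-C9 drops to a single bond. New in the product: C9 is now the stereocentre and bears the azide group through N3, C7 is an alkene carbon with one hydrogen, and the formal negative charge sits on the terminal N1. Both barriers are electronic energies in the gas phase, counted from the reactant at its lowest located minimum, on geometries from B3LYP-D3(BJ)/def2-SVP. The barrier of this step: 26.8 kcal/mol at B3LYP/def2-SVP; 24.3 kcal/mol at B3LYP-D3(BJ)/def2-SVP; the move, -2.5 kcal/mol. In its class 141 steps are computed alike, median move -2.5 kcal/mol; the middle eight tenths reach from -3.1 kcal/mol to -1.7 kcal/mol: this step lies inside that span. Take the barrier at B3LYP/def2-SVP of a next step computed alike and add the median of its class; the barrier at B3LYP-D3(BJ)/def2-SVP should lie within 0.8 kcal/mol of that: of the steps counted, eight of ten or more bear that out. If nothing is added, this step's barrier at B3LYP/def2-SVP is 2.5 kcal/mol off the one at B3LYP-D3(BJ)/def2-SVP; the sum with the median is 24.3 kcal/mol, 0.0 kcal/mol the distance left: within the allowance. None of the 141 steps counted is this step.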